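How far along its path does the saddle point of `O=[S@:1]1[O:6][CH2:9][CH:5]=[CH:2][C@@H:3]1c1ccco1>>O=[S:1]=[O:6].c1coc(/[CH:3]=[CH:2]/[CH:5]=[CH2:9])c1` lie, and where does that stand among the steps of its class?

Let us begin with the bonds. Two bonds have to break, C3-S1 and C9-O6, and the drawing marks no new bond between atoms that were unconnected in the reactant.

The step drawn here, read from left to right, is a retro-hetero-Diels-Alder loss of sulfur dioxide from a sultine to a diene.

Now let us walk round the reactant atom by atom. It holds a six-membered ring made of S1, O6, C9, C5, C2 and C3, and the bond from C3 to S1 closes that ring. S1 carries a doubly bonded oxygen that has no label, and it is a stereocentre. O6 links S1 to C9. C9 is a methylene carbon with two hydrogens, and it is joined to C5. C5 and C2 each bear one hydrogen and share the one carbon-carbon double bond of the ring. C3 bears one hydrogen and a furan ring, joined through the furan carbon next to the furan oxygen, and C3 is a stereocentre as well. The furan ring is thus the one group on a reacting carbon apart from hydrogen, and it stands next to the double bond through C3.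

Now let us read the other side of the arrow. With C3-S1 and C9-O6 broken, S1 leaves with O6 and the unlabelled oxygen as sulfur dioxide, and O6-S1 rises to a double bond. The four carbons C3, C2, C5 and C9 stay joined as a chain, and they make up the diene. In that chain, C3-C2 rises to a double bond, C5-C9 rises to a double bond, and C2-C5 drops to a single bond. C9 is now a methylene end, and the furan ring stands on the other end, at C3. The double bond C3-C2 is drawn with the E arrangement. The furan ring is drawn alike on both sides of the arrow.

A bond's progress is the share made of its change in Wiberg bond order from end to end of the path; the energies, electronic, in the gas phase, at B3LYP-D3(BJ)/def2-SVP, count from the minimum at the reactant end of the path. The barrier comes to 12.7 kcal/mol, the reaction energy to -0.1 kcal/mol. At the saddle point C3-S1 measures 2.49 Å (bond order 0.30) and C9-O6 measures 1.85 Å (bond order 0.49). 54%: so far, on the mean, the two breaking bonds have come at the saddle point; over 276 steps of the class, computed alike, the median is 55%, and the middle eight tenths run from 53% to 57%: this step lies at the lower edge of that span, within a point of its end. Of these steps the half with a reaction energy of +7.3 kcal/mol or under has its saddle points at a median of 54%, the other half at 56%: in this class the bonds have come less far at the saddle points of the less uphill steps; this step is of the less uphill half. From class to class: of the 167 classes computed alike, the third whose median reaction energies are the most downhill (-107.9 kcal/mol to -35.0 kcal/mol) has its classes' saddle points at a median of 26%, the middle third 39%, the third at the uphill end (-7.8 kcal/mol to +38.4 kcal/mol) 51%; this step's class, at +7.3 kcal/mol, is of the last third; for related steps textbooks know this direction, the more downhill the earlier the saddle point, as the Hammond postulate. Eight of ten or more of the steps of this step's class keep within 2 points of its median; allow for as much on a next step of the class; less far the less uphill that next step is.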